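Made and broken in `C=[C:4]=[CH2:8].N[NH:9][CH2:1]O>>C=[CH:4][CH3:8].N/[N:9]=[CH:1]\O`: C4-H1 and C8-H9 form, H1-C1 and H9-N9 break. The class of this step gathers steps that start from two molecules, drawn from a public data set and recomputed at one level, in each of which, as here, two carbon-hydrogen bonds form, a carbon-hydrogen bond breaks, a hydrogen-nitrogen bond breaks, a carbon-nitrogen single bond becomes a double bond and a carbon-carbon double bond becomes a single bond. In the steps of one class the same bonds change and the same ones share an atom; the members have at most 10 non-hydrogen atoms.

Now the molecules. `C=[C:4]=[CH2:8]` is allene, a chain of three carbons joined by two double bonds. C4 is the central carbon and bears no hydrogen; C8 is one of the two methylene ends, and the other end carries no label. The partner `N[NH:9][CH2:1]O` is a hydrazine with a hydroxymethyl group on one nitrogen: N9 bears H9, C1 and a terminal amino group, and C1 bears H1, a second hydrogen and a hydroxyl group. Both hydrogens come from neighbouring atoms of this partner, and both are taken up by neighbouring atoms of the allene. Keep the pairing straight: H1 goes from carbon to the central carbon C4, H9 from nitrogen to the methylene end C8. C8-C4 drops to a single bond, and C1-N9 rises to a double bond. At the saddle point the reacting atoms form a ring of six atoms: C4, H1, C1, N9, H9, C8. Two molecules go in and two come out: propene, `C=[CH:4][CH3:8]`, with C8 now a methyl group and C4 bearing the former H1, and `N/[N:9]=[CH:1]\O`, in which C1 bears one hydrogen and N9 bears none.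

The two barriers told here count from the separated molecules; in this class two molecules meet at the saddle point; all at B3LYP-D3(BJ)/def2-SVP, geometries and harmonic frequencies too, as ideal gases at 298.15 K and 1 atm each. To the electronic barrier are added the changes in zero-point energy and thermal enthalpy and the entropy term, which is minus the temperature times the change in entropy. This step's barrier: 37.7 kcal/mol in electronic energy, 44.3 kcal/mol in free energy; the correction is +6.6 kcal/mol. Two molecules become one unit at the saddle point, so free motion turns into vibration: the entropy term alone comes to +10.8 kcal/mol. In the 51 steps counted for this class the median correction is +8.4 kcal/mol, four in five from +7.5 kcal/mol to +9.2 kcal/mol; this step's correction lies under that range. With 8.4 kcal/mol added, the electronic barrier met the barrier in free energy within 0.9 kcal/mol in at least four of five counted steps; the same serves for a further step of the class. Tried on this step: 37.7 kcal/mol and 8.4 kcal/mol add up to 46.1 kcal/mol; the calculation gives 44.3 kcal/mol: 1.8 kcal/mol off, outside the margin.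

How often such an estimate holds was counted on some computed cases of the class; for further cases it may hold less often.

This step's electronic barrier is better taken from ωB97M-V/def2-TZVP, which on the same geometries gives 49.5 kcal/mol.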